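`C[CH:1](C)[C:5](C)(C)[N+:7](C)(C)[O-:4]`

H1-O4, H1-C1 and C5-N7 are the bonds to be made and broken in `C[CH:1](C)[C:5](C)(C)[N+:7](C)(C)[O-:4]>>C[C:1](C)=[C:5](C)C.C[N:7](C)[OH:4]`. As drawn, from left to right, this step is a Cope elimination. The reactant side holds one molecule, an amine oxide with no net charge, in which N7 bears a formal positive charge and O4 a formal negative charge. Two methyl groups stand on N7, and C5-N7 ties this nitrogen to the carbon skeleton. C5 carries two methyl groups of its own. Its neighbour C1 also carries two methyl groups and, in addition, H1, the one hydrogen that changes partner. On the product side, H1-O4 is a new bond and H1-C1 is lost. C5-N7 breaks, which parts the nitrogen and its oxygen from the carbon skeleton. C1-C5, drawn as a single bond in the reactant, rises to a double bond. The product side holds two molecules. One is the hydrocarbon tetramethylethene, `C[C:1](C)=[C:5](C)C`, with two methyl groups at each end of its double bond. The other is dimethylhydroxylamine, `C[N:7](C)[OH:4]`, where O4 now ends in H1. Neither N7 nor O4 carries a formal charge in this molecule. A reaction energy here is the product side's energy less the reactant side's, taken between the separate, relaxed molecules of the two sides; everything here is at B3LYP-D3(BJ)/def2-SVP in the gas phase, the geometries and harmonic frequencies too; throughout this class one molecule becomes two; each species counts as an ideal gas at 1 atm, 298.15 K. In electronic energy the reaction energy is -1.5 kcal/mol, in free energy -20.0 kcal/mol: this step's correction comes to -18.5 kcal/mol. -15.6 kcal/mol is the entropy term by itself: splitting one molecule into two trades vibration for translation and rotation; the rest of the correction, -2.9 kcal/mol, is zero-point energy and thermal enthalpy. Over 8,144 computed steps of every class in which one molecule becomes two (up to 24 non-hydrogen atoms), around a median of -15.1 kcal/mol, four in five of the corrections lie from -17.1 kcal/mol to -13.3 kcal/mol; without a class to go by, the estimate is the electronic reaction energy less 15.1 kcal/mol, give or take 2.0 kcal/mol. That margin comes from the steps counted, most of which lose a small molecule, and does not hold for every class: many steps that split a molecule take off about 18 kcal/mol. Narrowed to this class (66 counted steps) the median correction is -17.1 kcal/mol and four in five fall between -18.4 kcal/mol and -16.2 kcal/mol; this step's own correction lies under that range. Knowing the class sharpens the estimate: take 17.1 kcal/mol off the electronic reaction energy of a further step to reach the one in free energy, margin 1.3 kcal/mol (how far that range reaches from its median); both margins are on the correction between the two kinds of energy, neither on the level's own error. On this step, by the count of molecules alone, -1.5 kcal/mol less 15.1 kcal/mol gives -16.6 kcal/mol, 3.4 kcal/mol from the computed -20.0 kcal/mol: outside the count's margin of 2.0 kcal/mol. By the class's median, -1.5 kcal/mol less 17.1 kcal/mol, the estimate for this step is -18.6 kcal/mol: a gap of 1.4 kcal/mol to the computed -20.0 kcal/mol, outside the class's margin of 1.3 kcal/mol; the nearer estimate is the class's.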